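The two molecules and the ring they make are `CC(=O)[C:6]#[N+:9][O-:4].CO[C:7](C)=[CH2:1]>>CO[C@:7]1(C)[O:4][N:9]=[C:6](C(C)=O)[CH2:1]1`. One is a nitrile oxide whose carbon end carries an acetyl group; the other is an alkene with a free methylene end, its inner carbon holding a methyl and a methoxy group. Two bonds form, C6-C1 and O4-C7, and the product as drawn is a ring of five atoms.

By name, partner A is `CC(=O)[C:6]#[N+:9][O-:4]`, which bears O4, C6 and N9, and partner B is `[CH2:1]=[C:7](C)OC`, which bears C1 and C7. For the start of the computed path, where the path begins, the two partners lie side by side in one complex.

The IAO charges on the labelled atoms, at B3LYP-D3(BJ)/def2-SVP, in e, each at the reactant end of the path, at the transition state and at the product end: C6 -0.06, -0.03, 0.06; N9 0.32, 0.21, -0.06; O4 -0.33, -0.36, -0.28; C1 -0.40, -0.35, -0.28; C7 0.22, 0.25, 0.39.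

N9 is the central atom of the nitrile oxide, drawn with a formal positive charge between the carbon C6 and the terminal oxygen O4. In the calculation, on the way to the transition state N9 has become more negative by 0.11 e: the largest such shift among the labelled atoms.

The alkene is drawn neutral, its methoxy oxygen bonded directly to C7. Counted over all of that molecule's atoms, partner B as a whole bears a net charge of +0.18 e at the transition state: it has given up that much negative charge to the other partner.

Again reactant end, transition state, product end of the path: the Wiberg orders (IAO basis, at B3LYP-D3(BJ)/def2-SVP) of the bonds that change: C6-C1 0.00, 0.26, 1.00; O4-C7 0.00, 0.08, 0.86; C6-N9 2.28, 2.06, 1.76; C1-C7 1.80, 1.59, 0.98; N9-O4 1.48, 1.43, 1.07.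

C6-C1 joins the nitrile oxide carbon to the methylene carbon, and O4-C7 joins the terminal oxygen to the alkene carbon that bears the methoxy group. At the saddle point, of the bonds that form or break, C6-C1, which forms, has come furthest at the transition state, 26% of its change in bond order, and O4-C7, which forms, least, 9%.

A synchronicity of 1 would mean that the bonds that form or break (C6-C1 and O4-C7) have all gone through the same share of their change in bond order at the transition state; it is 0.51, and the bonds that only change their order are not counted in it.

Added up over the changing bonds that end at one atom, the Wiberg orders at the reactant end of the path, at the transition state and at the product end come to: N9 (C6-N9 and N9-O4): 3.76, 3.49, 2.83, at the transition state neither lowest nor highest by as much as 0.10.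

For the closing of the ring through C6-C1 and O4-C7 the calculation gives a barrier of 10.7 kcal/mol in electronic energy above the separated molecules at ωB97M-V/def2-TZVP//B3LYP-D3(BJ)/def2-SVP in the gas phase.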